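`C[C:1]#[N+:6][N-:2][C:4](c1ccc(F)cc1)=[C:3](C)[CH3:9]`

Groups at the reacting atoms, read off the drawing: C1, the nitrile carbon, carries a methyl group; C9 is itself a methyl carbon, one of two methyl groups on C3; and C4, the vinyl carbon bonded to N2, carries a para-fluorophenyl group. The reaction as drawn is `C[C:1]#[N+:6][N-:2][C:4](c1ccc(F)cc1)=[C:3](C)[CH3:9]>>C/[CH:1]=[N:6]/[N:2]=[C:4](/c1ccc(F)cc1)[C:3](C)=[CH2:9]`. The step drawn here, read from left to right, is a [1,6] shift of hydrogen from a methyl group, cis to the dipole on the far carbon of the vinyl group, to the nitrile carbon of an N-vinyl nitrile imine, giving an azine. This shift is one of two rival steps of this nitrile imine, and this calculation does not show it to beat the other, ring closure to a 4H-pyrazole. The left side is the nitrile imine `C[C:1]#[N+:6][N-:2][C:4](=[C:3](C)[CH3:9])c1ccc(F)cc1`, drawn with a formal plus charge on N6 and a formal minus charge on N2. The right side is the azine `[CH2:9]=[C:3](C)/[C:4](=[N:2]\[N:6]=[CH:1]\C)c1ccc(F)cc1`, drawn with no formal charges at all. Counting along the chain from C9 gives C3, C4, N2, N6 and C1: six atoms, with the migrating hydrogen H9 starting at one end of that chain and finishing at the other. Along the chain the left side has one triple bond and one double bond, and the right side has three double bonds. One bond to hydrogen is new on the product side: H9-C1 forms. One is gone: H9-C9 breaks. C9-C3 rises to a double bond, and C9 is now a methylene end with two hydrogens. C3-C4 drops to a single bond, and C4-N2 rises to a double bond. N6-C1, a triple bond on the left, is a double bond on the right, and C1 bears the former H9 beside its methyl group. In this class one molecule becomes another; the two reaction energies told here are taken between the reactant and the product, each at its lowest located minimum, as the product side's energy less the reactant side's; everything here is at B3LYP-D3(BJ)/def2-SVP in the gas phase, the geometries and harmonic frequencies too; for the free energies every species is an ideal gas at 1 atm and 298.15 K; the entropy term is minus the temperature times the change of entropy, product side less reactant side, a plus sign for entropy lost. This step has an electronic reaction energy of -21.2 kcal/mol; in free energy it stands at -19.4 kcal/mol: a correction of +1.8 kcal/mol. +1.7 kcal/mol is the entropy term by itself: with the count of molecules unchanged, translation carries over and rotation nearly so; the rest of the correction, +0.1 kcal/mol, is zero-point energy and thermal enthalpy. Across all classes, over 17,607 computed steps in which one molecule becomes another (none larger than 26 non-hydrogen atoms), the median of the corrections is +0.1 kcal/mol and four in five fall between -1.6 kcal/mol and +3.1 kcal/mol; so the rule by the count of molecules reads, for a step of no known class: its electronic reaction energy unchanged, with 3.0 kcal/mol as the margin. Narrowed to this class (99 counted steps) the median correction is +1.4 kcal/mol and four in five fall between +0.6 kcal/mol and +2.5 kcal/mol; the step told here stands inside that range. On a further step of the class the estimate of the reaction energy in free energy is its electronic reaction energy plus 1.4 kcal/mol, with a margin of 1.1 kcal/mol (how far that range reaches from its median: at least four in five of the counted steps stay within that margin); what the margin covers is the correction's spread, not the error of a reaction energy; a class whose margin is over half of its median (1.1 kcal/mol on 1.4 kcal/mol) settles the correction's sign in four cases of five and leaves its size between +0.6 kcal/mol and +2.5 kcal/mol: the sign carries over, the amount does not. On this step the rule by the count of molecules adds nothing: -21.2 kcal/mol against -19.4 kcal/mol computed, 1.8 kcal/mol apart, inside the count's margin of 3.0 kcal/mol. The class's rule, worked likewise: -21.2 kcal/mol plus 1.4 kcal/mol gives -19.8 kcal/mol, and that lies 0.4 kcal/mol from the computed -19.4 kcal/mol, inside the class's margin of 1.1 kcal/mol; the nearer estimate is the class's.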